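In `C[C:5](O/[C:1](N)=[CH:6]/C)=[O:8]>>C[C:5]12O[C:1]1(N)[CH:6](C)[O:8]2`, C1 carries an amino group and the ester oxygen and is doubly bonded to C6, which carries a methyl group and one hydrogen; the same ester oxygen links C1 to C5, which carries a methyl group and is doubly bonded to O8. The class of this step gathers steps that start from one molecule, drawn from a public data set and recomputed alike, in each of which, as here, a carbon-carbon bond forms, a carbon-oxygen bond forms, a carbon-carbon double bond becomes a single bond and a carbon-oxygen double bond becomes a single bond. Membership goes by the changing bonds and by which of them share an atom, not by what else the molecule bears; the largest member has 9 non-hydrogen atoms.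

The reactant is a single open-chain molecule, an acetate ester whose alcohol part is an enol with an amino group on the oxygen-bearing carbon. In this step C5-C1 forms and C6-O8 forms, while C1-C6 drops to a single bond and C5-O8 drops to a single bond. At the saddle point the four reacting atoms form a ring of four atoms. The product, an isomer of the reactant, is bicyclic: a three-membered ring of C1, C5 and the former ester oxygen shares the new C5-C1 bond with a four-membered ring of C1, C6, O8 and C5. C5 now carries two ring oxygens and its methyl group, C1 the amino group and one ring oxygen, and C6 its methyl group, its hydrogen and O8.

The geometries come from B3LYP-D3(BJ)/def2-SVP; the barriers, electronic energies in the gas phase, count from the minimum at the reactant end of the path. At B3LYP-D3(BJ)/def2-SVP this step's barrier is 82.1 kcal/mol, at ωB97M-V/def2-TZVP 79.6 kcal/mol: a move by -2.5 kcal/mol. In its class, 118 steps computed alike, the same change comes to -2.7 kcal/mol in the median and to between -4.7 kcal/mol and -1.2 kcal/mol in eight of ten: this step lies inside that span. Take the barrier at B3LYP-D3(BJ)/def2-SVP of a next step computed alike and add the median of its class; the barrier at ωB97M-V/def2-TZVP should lie within 2.0 kcal/mol of that: it held in eight of ten or more of these steps. With nothing added this step's barriers at B3LYP-D3(BJ)/def2-SVP and at ωB97M-V/def2-TZVP lie 2.5 kcal/mol apart; adding the median gives 79.4 kcal/mol and leaves 0.2 kcal/mol: within the allowance. This step is itself among the 118 steps counted.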